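`CO[C:2]([O:1][CH2:6][C:8](Cl)=[CH2:4])=[S:3]`

S3-C4 forms in the reaction as drawn: `CO[C:2]([O:1][CH2:6][C:8](Cl)=[CH2:4])=[S:3]>>CO[C:2](=[O:1])[S:3][CH2:4][C:8](Cl)=[CH2:6]`. O1-C6 breaks in the same step.

As drawn, from left to right, this step is a [3,3] rearrangement of an O-allylic thiono compound to the S-allylic thiolo compound, drawn as one step.

The reactant is a single molecule. In it, S3 is double-bonded to C2, and O1 bridges C2 and the methylene carbon C6. From C6 the chain runs to C8, and C8 is double-bonded to the terminal methylene carbon C4. A chlorine atom sits on C8 and a methoxy group on C2. The product is a single molecule as well, an isomer of the reactant, with S3 as the bridge between C2 and C4 and O1 as a carbonyl oxygen. C2-O1 rises to a double bond and S3-C2 drops to a single bond. In the same step C6-C8 rises to a double bond and C8-C4 drops to a single bond. C6 is then the terminal methylene carbon, and C4 the methylene carbon on S3.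

Throughout this class one molecule becomes another; each reaction energy is the difference between the reactant and the product, each at its lowest located minimum: what the product side has, less what the reactant side has; geometries, harmonic frequencies and energies are all computed at B3LYP-D3(BJ)/def2-SVP in the gas phase. This step's reaction energy: -14.0 kcal/mol in electronic energy, -14.8 kcal/mol with zero-point energy; the correction is -0.8 kcal/mol. Every vibration keeps some energy even at absolute zero, its zero-point energy; the number of molecules stays the same, so no free motion is traded for vibration: the correction comes from vibrations that have grown stiffer or softer. Leaving the class aside and counting all 14,077 computed steps in which one molecule becomes another, none larger than 26 non-hydrogen atoms, the corrections centre on a median of 0.0 kcal/mol, with four in five between -0.9 kcal/mol and +1.8 kcal/mol; a step of an unknown class can go by its electronic reaction energy alone, give or take 1.8 kcal/mol. Among 344 counted steps of this class the median correction is -0.8 kcal/mol; -1.0 kcal/mol to -0.7 kcal/mol holds four in five; the step told here stands inside that range. To estimate the reaction energy with zero-point energy of a further step of this class, take 0.8 kcal/mol off its electronic reaction energy and allow 0.2 kcal/mol, that range's farthest reach from its median; it is the correction's spread that the margin measures: how accurate the reaction energy is at this level is another matter. On this step the coarser rule adds nothing: -14.0 kcal/mol against -14.8 kcal/mol computed, 0.8 kcal/mol apart, inside the coarser rule's margin of 1.8 kcal/mol. With the class's median, -14.0 kcal/mol less 0.8 kcal/mol, the estimate for this step, -14.8 kcal/mol, meets the computed value to the tenth; of the two the class's rule lands nearer.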